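In `CC(=O)N1[CH2:4][CH:5]=[C:1](c2ccccc2)[CH2:3]1>>CC(=O)n1[cH:4][cH:5][c:1](-c2ccccc2)[cH:3]1.[H][H]`, H4-H3 has to be made, and H4-C4 and C3-H3 have to be broken. As drawn, from left to right, this step is a loss of dihydrogen from a five-membered ring (a 1,4-elimination across the ring). The reactant, `CC(=O)N1[CH2:4][CH:5]=[C:1](c2ccccc2)[CH2:3]1`, is a five-membered ring of one nitrogen and the four carbons C3, C1, C5 and C4. The ring nitrogen carries an acetyl group and is bonded to both C3 and C4. C3 and C4 are methylene carbons, and each gives up one hydrogen: H3 from C3, H4 from C4. C1 and C5 are joined by the ring's carbon-carbon double bond. C1 bears a phenyl group and is bonded to C3; C5 bears one hydrogen and is bonded to C4. The two departing hydrogens leave as one molecule, `[H][H]`, held by the new bond H4-H3. The other product is `CC(=O)n1[cH:4][cH:5][c:1](-c2ccccc2)[cH:3]1`. In it, C4-C5 rises to a double bond, C1-C3 rises to a double bond, and C5-C1 drops to a single bond, while C3 and C4 each bear one hydrogen. Electronic energies in the gas phase, barriers from the reactant at its lowest located minimum; both levels on geometries from B3LYP-D3(BJ)/def2-SVP. 62.1 kcal/mol at M06-2X/def2-TZVP, 60.7 kcal/mol at ωB97M-V/def2-TZVP: this step's barrier moves by -1.4 kcal/mol between the two. In its class the 266 steps computed alike have a median move of -1.1 kcal/mol; eight of ten moves range from -1.7 kcal/mol to -0.9 kcal/mol: this step lies inside that span. For a next step computed alike, put the ωB97M-V/def2-TZVP barrier at the M06-2X/def2-TZVP barrier plus the class's median, allowance 0.6 kcal/mol: for eight of ten or more of the counted steps the allowance was enough. With nothing added this step's barriers at M06-2X/def2-TZVP and at ωB97M-V/def2-TZVP lie 1.4 kcal/mol apart; adding the median gives 61.0 kcal/mol and leaves 0.3 kcal/mol: within the allowance. This step is one of the 266 steps counted.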